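On the ring of `C[c:8]1[cH:7][cH:3]c(=O)o[cH:5]1`, a methyl group sits on C8, C5 lies between C8 and the ring oxygen, and C3 stands next to the carbonyl carbon. The pyrone ring has six atoms. On `c1coc([C:2]#[CH:1])c1`, C2 bears the furan ring and C1 carries a hydrogen. The two partners join to `C[C:8]1=[CH:7][C@@H:3]2C(=O)O[C@H:5]1[C:2](c1ccco1)=[CH:1]2`, with C3-C1 and C5-C2 as the two new bonds. In that drawing C3 and C5 are bridgeheads, linked through the carbonyl carbon and the ring oxygen, through C7 and C8, and through C1 and C2.

As drawn, from left to right, this step is a Diels-Alder reaction of a 2-pyrone with an alkyne.

What should the two partners do to each other? The forecaster reasoned that the lactone unit would draw electron density out of the diene, leaving the pyrone the electron-poor partner. It expected the furan ring on C2 to raise the density at C1. The forecaster judged C1 to be the most nucleophilic alkyne carbon. It expected C1 to attack C3, with C5-C2 lagging, so that C3-C1 would form sooner. The forecaster pictured both bonds closing in one continuous motion through a single transition state, with no intermediate. That transition state should sit roughly midway between the two ends of the reaction. The forecaster reasoned that the alkyne would have to bend out of its linear geometry and that the pyrone would give up part of its delocalization, and these two costs should fix the height of the barrier.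

Now to the calculation. Energies are given in electronic energy at B3LYP-D3(BJ)/def2-SVP in the gas phase, unless something else is named, and a barrier is counted from the complex of the two partners, and bond orders are Wiberg bond orders in the IAO basis.

Watch C3 with C1, and C5 with C2. 3% into the stretch of the path in which the bonds change, the electronic energy at B3LYP-D3(BJ)/def2-SVP in the gas phase stands at 14.3 kcal/mol above the complex of the two partners; C3-C1 is 2.62 Å long (bond order 0.06), C5-C2 is 2.66 Å long (0.05).

Where does the transition state lie? The transition state lies at 41% of the stretch of the path in which the bonds change. The blind forecast that the transition state would be central does not hold: judged by how far the bond changes have come at the transition state, 32% on average (under 40% early, over 60% late), the transition state is early; the per cent of the stretch says where it lies on the way, which is another measure.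

How high is the transition state? The calculation gives a 27.4 kcal/mol barrier in electronic energy above the complex of the two partners at ωB97M-V/def2-TZVP//B3LYP-D3(BJ)/def2-SVP in the gas phase. Beside it stands a 24.2 kcal/mol barrier in electronic energy above the complex of the two partners at B3LYP-D3(BJ)/def2-SVP in the gas phase. The blind forecast of 27.0 kcal/mol for the barrier in electronic energy above the complex of the two partners at B3LYP-D3(BJ)/def2-SVP in the gas phase lies 2.8 kcal/mol over the calculated value.

Do C3-C1 and C5-C2 change together or one after the other? The blind forecast that C3-C1 would change before C5-C2 along the path does not hold: along the path C3-C1 and C5-C2 change together. C3-C1 reaches half of its change at 52% of the stretch of the path in which the bonds change, and C5-C2 reaches half of its change at 53% of that stretch.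

Now the shape of the path. The blind forecast that the path would run in one stage holds: the path runs in one stage.

Back to C3 with C1, and C5 with C2. 77% into the stretch of the path in which the bonds change, the electronic energy at B3LYP-D3(BJ)/def2-SVP in the gas phase stands at 1.7 kcal/mol above the complex of the two partners; C3-C1 is 1.85 Å long (bond order 0.80), C5-C2 is 1.85 Å long (0.78).

The point at 77% of that stretch is not the path's end: its energy stands 35.0 kcal/mol above the minimum at the product end of the path. Across the step the computed profile shows a reaction energy in electronic energy between the minima at the two ends of the path at B3LYP-D3(BJ)/def2-SVP in the gas phase that comes to -33.3 kcal/mol.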